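Student: How high is the barrier for this ketene and this alkyne to react?

Tutor: Let us start with the drawing, `O=[C:2]=[C:4](Cl)Cl.CC(=O)[C:7]#[C:8][Si](C)(C)C>>CC(=O)[C:7]1=[C:8]([Si](C)(C)C)[C:2](=O)[C:4]1(Cl)Cl`. The ketene supplies C2 and C4, and the alkyne supplies C7 and C8. C2 carries the oxygen and C4 carries two chlorines. C7 carries the acetyl group, and its neighbour C8 carries the trimethylsilyl group. As drawn, from left to right, this step is a [2+2] cycloaddition of a ketene with an alkyne to a cyclobutenone. Two new bonds appear, C4-C7 and C2-C8. C4-C2 drops to a single bond. The product holds a four-membered ring, with the acetyl group and the trimethylsilyl group on the carbon-carbon double bond of that ring.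

Your one question now opens into several. How high is the saddle point? Above what is its height counted? And how far does the figure move when the same structures go to another level of theory?

One convention has to be settled before any number: the setting, unless another is named: electronic energy, ωB97M-V/def2-TZVP//B3LYP-D3(BJ)/def2-SVP, the gas phase, with a barrier measured from the separated molecules. On that footing, the calculation gives the step a barrier of 15.6 kcal/mol at ωB97M-V/def2-TZVP//B3LYP-D3(BJ)/def2-SVP in the gas phase, in electronic energy, above the separated molecules.

Now look at the reactant end of the path. The two partners also form a complex there, and that minimum is a starting point of its own. The same saddle point then carries a barrier of 21.0 kcal/mol at ωB97M-V/def2-TZVP//B3LYP-D3(BJ)/def2-SVP in the gas phase, in electronic energy, above the complex of the two partners. And on the level that supplied the geometries, how far apart do the two zeros lie? Counted from the complex of the two partners the barrier in electronic energy at B3LYP-D3(BJ)/def2-SVP in the gas phase is 9.8 kcal/mol higher than counted from the separated molecules. Keep basis-set superposition in mind: with a double-zeta basis, partners that sit close use each other's basis functions, so the complex and the saddle point both come out a few kcal/mol too low relative to the separated molecules.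

Next, keep the structures as they are and change only the method. Level after level on the same structures (the saddle point and the minima on both sides, from B3LYP-D3(BJ)/def2-SVP), the barrier in electronic energy above the separated molecules in the gas phase reads 6.2 kcal/mol at B3LYP-D3(BJ)/def2-SVP, 15.9 kcal/mol at B3LYP/6-31G(d), 3.0 kcal/mol at PBE0-D3(BJ)/def2-SVP, 13.0 kcal/mol at ωB97X-D/6-311+G(d,p) and 15.6 kcal/mol at ωB97M-V/def2-TZVP. Each of these can also be set against the level of the geometries. Taking them in turn, with B3LYP-D3(BJ)/def2-SVP as the reference, B3LYP/6-31G(d)//B3LYP-D3(BJ)/def2-SVP gives a barrier, counted from the separated molecules, that is 9.7 kcal/mol higher, in electronic energy in the gas phase. Next, with B3LYP-D3(BJ)/def2-SVP as the reference, PBE0-D3(BJ)/def2-SVP//B3LYP-D3(BJ)/def2-SVP gives a barrier, counted from the separated molecules, that is 3.2 kcal/mol lower, in electronic energy in the gas phase. Then, with B3LYP-D3(BJ)/def2-SVP as the reference, ωB97X-D/6-311+G(d,p)//B3LYP-D3(BJ)/def2-SVP gives a barrier, counted from the separated molecules, that is 6.8 kcal/mol higher, in electronic energy in the gas phase.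

That leaves the far end of the path, the four-membered ring itself. Where does the step lead? The step has a reaction energy of -46.0 kcal/mol at ωB97M-V/def2-TZVP//B3LYP-D3(BJ)/def2-SVP in the gas phase, in electronic energy, between the minima at the two ends of the path. It also has a reaction energy of -46.7 kcal/mol at B3LYP-D3(BJ)/def2-SVP in the gas phase, in electronic energy, between the minima at the two ends of the path.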